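Which bonds change in `C[N+:9](C)([O-:6])[CH2:3][C:1]#[C:5]c1ccc(C#N)cc1>>C[N:9](C)[O:6][C:5](c1ccc(C#N)cc1)=[C:1]=[CH2:3]`, and what barrier does the calculation give for this step?

C5-O6 has to be made and C3-N9 has to be broken. As drawn, from left to right, this step is a [2,3] shift of propargylamine N-oxides to O-allenyl hydroxylamines.

The reactant `C[N+:9](C)([O-:6])[CH2:3][C:1]#[C:5]c1ccc(C#N)cc1` is a neutral molecule with two formal charges on neighbouring atoms. N9 is a positive nitrogen with four substituents: two methyl groups, the methylene carbon C3 and the oxygen O6. O6 is a negative oxygen bound to N9 alone. C3 bears two hydrogens and links N9 to the alkyne carbon C1. C1 is joined to C5 by a triple bond and bears no substituent beyond C3 and C5. C5 carries a benzene ring with a cyano group para to the point of attachment. O6 and C5 are unbonded in the reactant, and the atoms N9, C3 and C1 lie between them, so the new bond joins the two ends of the chain O6, N9, C3, C1, C5. In the same step C1-C3 rises to a double bond and C5-C1 drops to a double bond. The product `[CH2:3]=[C:1]=[C:5]([O:6][N:9](C)C)c1ccc(C#N)cc1` is new in two places: an allene runs through C5, C1 and C3, with C3 as a methylene end and C5 bearing O6 and the cyanophenyl ring, and N9, now neutral, bears the two methyl groups and O6.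

On geometries from B3LYP-D3(BJ)/def2-SVP throughout: electronic energies in the gas phase, with barriers from the reactant at its lowest located minimum. Between B3LYP/def2-SVP and B3LYP-D3(BJ)/def2-SVP this step's barrier moves by -1.2 kcal/mol: from 12.4 kcal/mol to 11.2 kcal/mol. In its class the 36 steps computed alike have a median move of 0.0 kcal/mol; eight of ten are found in the span from -1.3 kcal/mol to +0.3 kcal/mol: this step lies inside that span. In the median the class hardly moves, by 0.0 kcal/mol: what matters is the allowance; for a next step of this class computed alike, add the class's median to its barrier at B3LYP/def2-SVP and allow 1.3 kcal/mol either way for the barrier at B3LYP-D3(BJ)/def2-SVP: in the class itself that held for eight of ten or more of the steps. Taken as it is, this step's barrier at B3LYP/def2-SVP misses the one at B3LYP-D3(BJ)/def2-SVP by 1.2 kcal/mol; the sum with the median, 12.4 kcal/mol, is 1.2 kcal/mol off, within the allowance. This step is one of the 36 steps counted. With the geometries unchanged, a better level, ωB97M-V/def2-TZVP, gives this step a barrier of 20.0 kcal/mol.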